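The bonds that have to be made, and those that change their order, can be read from the reaction as drawn: `C[C:8]1=[CH:7][CH:5]=[CH:3]C1.N#C[C:4]#[CH:2]>>C[C@:8]12C[C@H:3]([CH:5]=[CH:7]1)[C:4](C#N)=[CH:2]2`. The step drawn here, read from left to right, is a Diels-Alder reaction with an alkyne as the dienophile.

The diene is a methyl-substituted cyclopentadiene, a ring of five carbons. Four of them are labelled: C8, C7, C5 and C3. The fifth is an unlabelled methylene carbon that links C3 to C8. As drawn, C8-C7 and C5-C3 are double bonds and C7-C5 is the single bond between them. C8 carries the methyl group, while C7, C5 and C3 each carry one hydrogen. The dienophile is cyanoacetylene, with a triple bond between C2 and C4. C2 carries a hydrogen and C4 carries the cyano group.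

Two bonds form, and both join the two molecules. C8-C2 forms between the methyl-bearing end of the diene and the hydrogen-bearing alkyne carbon. C3-C4 forms between the other end of the diene and the cyano-bearing alkyne carbon. Within the diene, C8-C7 drops to a single bond, C5-C3 drops to a single bond, and C7-C5 rises to a double bond. In the former alkyne, C2-C4 drops to a double bond.

The product is bicyclic. A new six-membered ring runs through C8, C2, C4, C3, C5 and C7, and the methylene carbon bridges C8 and C3. C8 now bears the methyl group and no hydrogen, and C3 keeps its one hydrogen. The cyano group stays on C4, and the hydrogen stays on C2.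

Barriers from the separated molecules, in electronic energy, in the gas phase, on geometries optimised at B3LYP-D3(BJ)/def2-SVP. This step's barrier reads 10.2 kcal/mol at B3LYP-D3(BJ)/def2-SVP and 15.4 kcal/mol at ωB97M-V/def2-TZVP, a move by +5.2 kcal/mol. For that change the class's median is +5.5 kcal/mol over 78 steps computed alike; eight of ten lie between +3.9 kcal/mol and +7.8 kcal/mol; this step lies inside that span. In eight of ten or more of these steps the class's median, added to the barrier at B3LYP-D3(BJ)/def2-SVP, gave the barrier at ωB97M-V/def2-TZVP to within 2.3 kcal/mol: on a next step of the class computed alike allow for that much. For this step the sum is 15.7 kcal/mol and the barrier at ωB97M-V/def2-TZVP 15.4 kcal/mol: 0.3 kcal/mol apart, within the allowance.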